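The diene `CO[C:7]([CH:9]=[CH2:8])=[CH2:5]` carries a methoxy group on C7, and C7 is bonded to the methylene end C5. The other end of the diene, the methylene carbon C8, is bonded to C9, which bears one hydrogen. The alkyne `O=C[C:2]#[C:6]c1ccccc1` has an aldehyde group on C2 and a phenyl group on C6. The labels of the reaction show where each of these atoms goes: `CO[C:7]([CH:9]=[CH2:8])=[CH2:5].O=C[C:2]#[C:6]c1ccccc1>>CO[C:7]1=[CH:9][CH2:8][C:6](c2ccccc2)=[C:2](C=O)[CH2:5]1`. C8-C6 and C5-C2 are the two new bonds, and they close a six-membered ring made up of C7, C9, C8, C6, C2 and C5. C9-C7 rises to a double bond. C8-C9 drops to a single bond, and C7-C5 drops to a single bond. C6-C2, a triple bond in the alkyne, is a double bond in the product `CO[C:7]1=[CH:9][CH2:8][C:6](c2ccccc2)=[C:2](C=O)[CH2:5]1`, which keeps the aldehyde group on C2, the phenyl group on C6 and the methoxy group on C7.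

As drawn, from left to right, this step is a Diels-Alder reaction with an alkyne as the dienophile. Turning an acyl group about its bond to the alkyne carbon can give more than one saddle point, and only one of them is given here, so its barrier is not shown to be the lowest; a check of eight reactions of amide, aldehyde, trifluoromethyl ketone and diester alkynes (b3lyp-d3bj with def2-svp, up to five starts each) found two to four, the two lowest about the same in height on six, close on two.

The saddle point at hand and the minima on both sides were optimised at B3LYP-D3(BJ)/def2-SVP, and at that saddle point the reacting atoms form a ring of six atoms. Every other level in this account is a single point on those structures. What does each change of level do to the barrier of this saddle point? How high is the barrier at each level? What reaction energy does each level give? Unless something else is named, barriers are counted from the separated molecules and given in electronic energy, in the gas phase, at B3LYP-D3(BJ)/def2-SVP.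

For the first of the single points, in electronic energy in the gas phase, the change from B3LYP-D3(BJ)/def2-SVP to B3LYP/6-31G(d)//B3LYP-D3(BJ)/def2-SVP raises the barrier, counted from the separated molecules, by 8.7 kcal/mol. The second keeps the functional of the geometry's own level and changes the basis set: in electronic energy in the gas phase, the change from B3LYP-D3(BJ)/def2-SVP to B3LYP-D3(BJ)/6-31G(d)//B3LYP-D3(BJ)/def2-SVP moves the barrier, counted from the separated molecules, by 0.6 kcal/mol: the two values count as about the same. The third keeps that functional with another basis set: in electronic energy in the gas phase, the change from B3LYP-D3(BJ)/def2-SVP to B3LYP-D3(BJ)/def2-TZVP//B3LYP-D3(BJ)/def2-SVP raises the barrier, counted from the separated molecules, by 4.4 kcal/mol. With the fourth, a different functional enters: in electronic energy in the gas phase, the change from B3LYP-D3(BJ)/def2-SVP to M06-2X/6-31G(d)//B3LYP-D3(BJ)/def2-SVP raises the barrier, counted from the separated molecules, by 4.9 kcal/mol. The last single point keeps the basis set of the geometry's own level: in electronic energy in the gas phase, the change from B3LYP-D3(BJ)/def2-SVP to PBE0-D3(BJ)/def2-SVP//B3LYP-D3(BJ)/def2-SVP lowers the barrier, counted from the separated molecules, by 1.8 kcal/mol. The barriers themselves come in the same order, headed by the geometry's own level. One set of structures, the saddle point and the minima on both sides as optimised at B3LYP-D3(BJ)/def2-SVP, gives a barrier in electronic energy above the separated molecules in the gas phase of 12.6 kcal/mol at B3LYP-D3(BJ)/def2-SVP, 21.3 kcal/mol at B3LYP/6-31G(d), 12.0 kcal/mol at B3LYP-D3(BJ)/6-31G(d), 17.0 kcal/mol at B3LYP-D3(BJ)/def2-TZVP, 17.5 kcal/mol at M06-2X/6-31G(d) and 10.8 kcal/mol at PBE0-D3(BJ)/def2-SVP.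

Now the reaction energy, which sets the product against the two reactants, in the same order of levels. The calculation gives a -66.8 kcal/mol reaction energy at B3LYP-D3(BJ)/def2-SVP in the gas phase, in electronic energy, between the separate, relaxed molecules of the two sides. The opening pair of single points gives a -57.1 kcal/mol reaction energy at B3LYP/6-31G(d)//B3LYP-D3(BJ)/def2-SVP in the gas phase, in electronic energy, between the separate, relaxed molecules of the two sides and a -67.0 kcal/mol reaction energy at B3LYP-D3(BJ)/6-31G(d)//B3LYP-D3(BJ)/def2-SVP in the gas phase, in electronic energy, between the separate, relaxed molecules of the two sides. Next stand a -58.9 kcal/mol reaction energy at B3LYP-D3(BJ)/def2-TZVP//B3LYP-D3(BJ)/def2-SVP in the gas phase, in electronic energy, between the separate, relaxed molecules of the two sides and a -69.5 kcal/mol reaction energy at M06-2X/6-31G(d)//B3LYP-D3(BJ)/def2-SVP in the gas phase, in electronic energy, between the separate, relaxed molecules of the two sides. The series ends with a -77.3 kcal/mol reaction energy at PBE0-D3(BJ)/def2-SVP//B3LYP-D3(BJ)/def2-SVP in the gas phase, in electronic energy, between the separate, relaxed molecules of the two sides.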